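`[Cl:8][C:4][Cl:1].CC(C)(Cl)[C:5]#[CH:9]`

Nothing here is taken on trust, so start with the drawing. C4 bears two chlorine atoms, Cl1 and Cl8, and no other substituent. C9 is the alkyne carbon that carries the hydrogen. C5 is the other alkyne carbon, and next to it stands a carbon with two methyl groups and a chlorine atom. The reaction as drawn is `[Cl:8][C:4][Cl:1].CC(C)(Cl)[C:5]#[CH:9]>>CC(C)(Cl)[C:5]1=[CH:9][C:4]1([Cl:8])[Cl:1]`. As drawn, from left to right, this step is an addition of a singlet carbene to an alkyne (a cyclopropene forms).

Two bonds form, C4-C9 and C4-C5. C4 has two bonds on the left of the arrow and four on the right. The product as drawn holds a three-membered ring. C9-C5 is drawn triple on the left and double on the right. The hydrogen on C9 stays in place in the drawing, and so does the chlorine atom on the carbon beside C5. Both Cl1 and Cl8 are still on C4 in the product as drawn. The methyl groups are also untouched on both sides.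

A sceptic reads these bonds off the drawing and stops there. A drawing carries bonds and atoms, and energies have to come from the calculation. The setting, unless another is named: electronic energy, B3LYP-D3(BJ)/def2-SVP, the gas phase, with a barrier measured from the complex of the two partners. Charges are IAO charges and bond orders are Wiberg bond orders in the IAO basis.

How high is the barrier to closing C4-C5 and C4-C9? The calculation gives a barrier of 3.8 kcal/mol at B3LYP-D3(BJ)/def2-SVP in the gas phase, in electronic energy, above the complex of the two partners. Beside it stands a barrier of 6.8 kcal/mol at ωB97M-V/def2-TZVP//B3LYP-D3(BJ)/def2-SVP in the gas phase, in electronic energy, above the complex of the two partners. Where does the transition state lie? The transition state comes at 37% of the stretch of the path in which the bonds change. And how far have the two forming bonds changed at that point? At the transition state the two forming bonds stand, on average, at 25% of their change in bond order; under 40% counts as early and over 60% as late, so it is early; the per cent of the stretch measures something else, the place on the way. Along the path the bonds change in one stage.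

Now look at C5 and C9, the atoms that C4 binds. What are C4-C5 and C4-C9 like at the next point worth inspecting? At 48% of the stretch of the path in which the bonds change, the electronic energy at B3LYP-D3(BJ)/def2-SVP in the gas phase is 2.2 kcal/mol above the complex of the two partners, with C4-C9 at 2.46 Å (bond order 0.43), C4-C5 at 1.95 Å (0.48). And what of C4-C9 and C4-C5 further along the stretch? At 98% of that stretch the energy is -48.3 kcal/mol, with C4-C9 at 1.70 Å (bond order 0.90), C4-C5 at 1.47 Å (1.00). The path goes on beyond the point at 98% of that stretch: the energy there is still 20.7 kcal/mol above the minimum at the product end of the path. The step as a whole comes out with a reaction energy of -69.0 kcal/mol at B3LYP-D3(BJ)/def2-SVP in the gas phase, in electronic energy, between the minima at the two ends of the path.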